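`CC[C:4](C)=[N+:1]=[N-:8].c1csc([C:3]#[CH:7])c1`

Notes to self on the bond changes. Two bonds have to be made: C4-C3 forms and N8-C7 forms. Nothing is broken outright in the drawing. The whole step is `CC[C:4](C)=[N+:1]=[N-:8].c1csc([C:3]#[CH:7])c1>>CC[C@@:4]1(C)[N:1]=[N:8][CH:7]=[C:3]1c1cccs1`.

Reading the structures: in `CC[C:4](C)=[N+:1]=[N-:8]` the carbon C4 carries an ethyl and a methyl group and is joined to N1, which bears the formal positive charge; the terminal N8 bears the negative one. In `c1csc([C:3]#[CH:7])c1` the carbon C3 sits on the thiophene ring and C7 is the end that carries the hydrogen. So the substituted carbon C4 meets the thienyl-bearing carbon C3, and the terminal nitrogen N8 meets the terminal carbon C7. C4-N1 drops to a single bond in the drawn product, and C3-C7 drops from a triple to a double bond. The product `CC[C@@:4]1(C)[N:1]=[N:8][CH:7]=[C:3]1c1cccs1` has C4 as a stereocentre holding four different neighbours. At the saddle point the reacting atoms form a ring of five atoms.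

Open questions for later: how high is the barrier of this step, and how does that number depend on the level chosen for the energy? What is released on going to the product?

Convention before any energy: what follows is electronic energy at B3LYP-D3(BJ)/def2-SVP in the gas phase wherever nothing else is named, with each barrier counted from the separated molecules. The geometries were optimised at that same level, and every other level below is a single point on them. At the geometry's own level the calculation finds a 7.1 kcal/mol barrier in electronic energy above the separated molecules at B3LYP-D3(BJ)/def2-SVP in the gas phase. For the product side it comes out as a -59.4 kcal/mol reaction energy in electronic energy between the separate, relaxed molecules of the two sides at B3LYP-D3(BJ)/def2-SVP in the gas phase.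

Same functional name, next basis set: the single points yield a 10.0 kcal/mol barrier in electronic energy above the separated molecules at B3LYP-D3(BJ)/def2-TZVP//B3LYP-D3(BJ)/def2-SVP in the gas phase. As for the shift, set against B3LYP-D3(BJ)/def2-SVP, B3LYP-D3(BJ)/def2-TZVP//B3LYP-D3(BJ)/def2-SVP raises the barrier, counted from the separated molecules, by 2.9 kcal/mol, both in electronic energy in the gas phase.

Next in my list: set against B3LYP-D3(BJ)/def2-SVP, PBE0-D3(BJ)/def2-TZVP//B3LYP-D3(BJ)/def2-SVP raises the barrier, counted from the separated molecules, by 1.7 kcal/mol, both in electronic energy in the gas phase. Then: set against B3LYP-D3(BJ)/def2-SVP, ωB97X-D/def2-SVP//B3LYP-D3(BJ)/def2-SVP raises the barrier, counted from the separated molecules, by 3.0 kcal/mol, both in electronic energy in the gas phase.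

Then the two remaining levels. One of them has a 10.0 kcal/mol barrier in electronic energy above the separated molecules at M06-2X/6-311+G(d,p)//B3LYP-D3(BJ)/def2-SVP in the gas phase. Here set against B3LYP-D3(BJ)/def2-SVP, M06-2X/6-311+G(d,p)//B3LYP-D3(BJ)/def2-SVP raises the barrier, counted from the separated molecules, by 2.9 kcal/mol, both in electronic energy in the gas phase. The other one has a 12.6 kcal/mol barrier in electronic energy above the separated molecules at M06-2X/def2-TZVP//B3LYP-D3(BJ)/def2-SVP in the gas phase. For this level, set against B3LYP-D3(BJ)/def2-SVP, M06-2X/def2-TZVP//B3LYP-D3(BJ)/def2-SVP raises the barrier, counted from the separated molecules, by 5.5 kcal/mol, both in electronic energy in the gas phase.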